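Which groups sit on and next to the reacting atoms of `C[S@@:1](=[O:3])[C:7](C)(C)[CH2:9]CC(F)F>>C[S:1][OH:3].C[C:7](C)=[CH:9]CC(F)F`?

As drawn, from left to right, this step is a sulfoxide syn elimination.

In the reactant `C[S@@:1](=[O:3])[C:7](C)(C)[CH2:9]CC(F)F`, S1 carries a methyl group and a double bond to O3, and it is joined to C7. Its configuration is drawn as defined. C7 bears two methyl groups and is joined to C9. C9 bears H9, a second hydrogen and a methylene group, and that methylene group leads to a terminal carbon with two fluorine atoms.

Which bonds change between these atoms? The H9-C9 bond breaks, H9 passes to O3, and the H9-O3 bond forms. The C7-S1 bond breaks. C9-C7 rises to a double bond. The double bond between sulfur and oxygen is drawn as a single bond on the product side.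

What stands on the product side? In `C[S:1][OH:3]`, S1 is bonded to O3, O3 bears the former H9, and sulfur has no stereo mark. The alkene `C[C:7](C)=[CH:9]CC(F)F` has two methyl groups on C7, while C9 bears one hydrogen and the fluorinated chain.

A solvent model enters by single points alone, on the geometries optimised in the gas phase; barriers are heights above the reactant at its lowest located minimum; every barrier here is an electronic energy at B3LYP-D3(BJ)/def2-SVP. This step's barrier is 21.6 kcal/mol in the gas phase and 23.7 kcal/mol in a conductor-like polarizable continuum model of acetonitrile: a change of +2.1 kcal/mol. With 127 steps of this class counted, the barrier shifts by a median of +2.0 kcal/mol, in eight of ten steps by +0.8 kcal/mol to +3.0 kcal/mol; this step belongs to those counted and lies within that span. If a further step of this class is in question, the barrier in the conductor-like model of acetonitrile is estimated as the one in the gas phase plus 2.0 kcal/mol; that estimate has a margin of 1.2 kcal/mol (so far does the span reach from its median); such a margin leaves the continuum model's own error aside; with 1.2 kcal/mol of margin on 2.0 kcal/mol, eight cases of ten share the sign of the shift, while its size runs from +0.8 kcal/mol to +3.0 kcal/mol: which way is settled, how far is not. Worked through for this step, 21.6 kcal/mol plus 2.0 kcal/mol equals 23.6 kcal/mol, and the calculation in the conductor-like model of acetonitrile has 23.7 kcal/mol; the two lie 0.1 kcal/mol apart, inside the margin; with nothing added the gap would be 2.1 kcal/mol. On the same geometries the more reliable ωB97M-V/def2-TZVP gives this step a gas-phase barrier of 33.7 kcal/mol.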